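`COB(OC)[CH:9]=[CH2:6].C[C:2](=[O:3])[O:7][OH:4]`

What has to change for this step to happen? Three bonds form: C6-O4 and C9-O4 to the transferred oxygen, and H4-O3 on the carbonyl oxygen. Two bonds break: O4-H4 and O4-O7. The drawn structures also show C6-C9 drop to a single bond, C2-O3 drop to a single bond, and O7-C2 rise to a double bond. The alkene is `COB(OC)[CH:9]=[CH2:6]`, with the boron substituent on C9 and a plain methylene end at C6. The oxidant is `C[C:2](=[O:3])[O:7][OH:4]`. The products are the three-membered cyclic ether `COB(OC)[C@@H:9]1[CH2:6][O:4]1` and the acid `C[C:2]([OH:3])=[O:7]`.

The structures tell which atoms are involved and leave the height of the barrier open. How high is it? How does the answer depend on the level at which it is asked? Before any figure can be read, its convention has to be known: energies are given in electronic energy at B3LYP-D3(BJ)/def2-SVP in the gas phase, unless something else is named, and a barrier is counted from the separated molecules. The saddle point and the minima on both sides were optimised at that level; every other level is a single point on those geometries.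

At the geometry's own level the result is a 10.6 kcal/mol barrier in electronic energy above the separated molecules at B3LYP-D3(BJ)/def2-SVP in the gas phase. What do the other levels say of the same climb? The first of the single points yields a 16.5 kcal/mol barrier in electronic energy above the separated molecules at B3LYP/def2-SVP//B3LYP-D3(BJ)/def2-SVP in the gas phase. With the other basis set comes a 14.9 kcal/mol barrier in electronic energy above the separated molecules at B3LYP/6-31G(d)//B3LYP-D3(BJ)/def2-SVP in the gas phase. Next stands a 17.9 kcal/mol barrier in electronic energy above the separated molecules at PBE0-D3(BJ)/def2-TZVP//B3LYP-D3(BJ)/def2-SVP in the gas phase. Then there is a 26.1 kcal/mol barrier in electronic energy above the separated molecules at M06-2X/6-311+G(d,p)//B3LYP-D3(BJ)/def2-SVP in the gas phase. The remaining level supplies a 28.4 kcal/mol barrier in electronic energy above the separated molecules at M06-2X/def2-TZVP//B3LYP-D3(BJ)/def2-SVP in the gas phase.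

What is released over the whole step? The geometry's own level has a reaction energy of -45.1 kcal/mol in electronic energy between the separate, relaxed molecules of the two sides at B3LYP-D3(BJ)/def2-SVP in the gas phase. For comparison, one of the single points finds a reaction energy of -50.1 kcal/mol in electronic energy between the separate, relaxed molecules of the two sides at M06-2X/def2-TZVP//B3LYP-D3(BJ)/def2-SVP in the gas phase.

How large is each difference from the geometry's own level? In the same order as above, set against B3LYP-D3(BJ)/def2-SVP, B3LYP/def2-SVP//B3LYP-D3(BJ)/def2-SVP raises the barrier, counted from the separated molecules, by 5.9 kcal/mol, both in electronic energy in the gas phase. Set against B3LYP-D3(BJ)/def2-SVP, B3LYP/6-31G(d)//B3LYP-D3(BJ)/def2-SVP raises the barrier, counted from the separated molecules, by 4.3 kcal/mol, both in electronic energy in the gas phase. Set against B3LYP-D3(BJ)/def2-SVP, PBE0-D3(BJ)/def2-TZVP//B3LYP-D3(BJ)/def2-SVP raises the barrier, counted from the separated molecules, by 7.3 kcal/mol, both in electronic energy in the gas phase. Set against B3LYP-D3(BJ)/def2-SVP, M06-2X/6-311+G(d,p)//B3LYP-D3(BJ)/def2-SVP raises the barrier, counted from the separated molecules, by 15.5 kcal/mol, both in electronic energy in the gas phase. Set against B3LYP-D3(BJ)/def2-SVP, M06-2X/def2-TZVP//B3LYP-D3(BJ)/def2-SVP raises the barrier, counted from the separated molecules, by 17.8 kcal/mol, both in electronic energy in the gas phase. Outside that comparison, ωB97M-V/def2-TZVP, which benchmarks usually find more accurate, gives this step a barrier of 23.8 kcal/mol on the same geometries.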